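Notes for later. Groups first, read off the drawing: `C/[N+:2]([CH2-:4])=[CH:3]\c1ccc([N+](=O)[O-])cc1.FC[C:7]#[CH:9]>>C[N:2]1[CH2:4][CH:9]=[C:7](CF)[C@H:3]1c1ccc([N+](=O)[O-])cc1`. C3 carries one hydrogen and the nitrophenyl ring, with the nitro group para to C3, and it is double-bonded to N2. N2 carries the methyl group and a formal plus charge. C4 is the methylene end on N2 and has the formal minus charge. So the ylide part is the chain C3, N2, C4, with the nitrophenyl ring on one terminus and two hydrogens on the other. On the alkyne, C7 carries the fluoromethyl group and C9 carries a hydrogen. The fluorine sits on the carbon bonded to C7.

As drawn, from left to right, this step is a 1,3-dipolar cycloaddition of an azomethine ylide to an alkyne.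

Two bonds form: C3-C7 and C4-C9. C3 gets the carbon with the fluoromethyl group and C4 gets the terminal carbon, so the drawn product has the fluoromethyl group on the ring carbon next to the one bearing the nitrophenyl ring. N2-C3 is drawn double on the left and single on the right, and C7-C9 is drawn triple on the left and double on the right, with C9 still holding its hydrogen. In the drawn product the ring has five atoms, one of them nitrogen, three from the ylide and two from the alkyne. C3 comes out as a stereocentre as drawn. The formal charges on N2 and C4 are gone from the right side.

What follows is electronic energy at B3LYP-D3(BJ)/def2-SVP in the gas phase, with each barrier counted from the complex of the two partners, wherever nothing else is named. By bond order is meant the Wiberg bond order in the IAO basis, by charge the IAO charge.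

Now the path. Look at the atom pairs C3 with C7 and C4 with C9: at 2% of the stretch of the path in which the bonds change, the electronic energy at B3LYP-D3(BJ)/def2-SVP in the gas phase is 1.7 kcal/mol above the complex of the two partners, with C3-C7 at 2.79 Å (bond order 0.07), C4-C9 at 2.66 Å (0.09).

Where does the transition state for forming C3-C7 and C4-C9 lie? The transition state is reached at 22% of the stretch of the path in which the bonds change.

How high is the barrier to forming C3-C7 and C4-C9? The calculation finds a 3.4 kcal/mol barrier at B3LYP-D3(BJ)/def2-SVP in the gas phase, in electronic energy, above the complex of the two partners. Beside it stands a 3.8 kcal/mol barrier at ωB97M-V/def2-TZVP//B3LYP-D3(BJ)/def2-SVP in the gas phase, in electronic energy, above the complex of the two partners.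

Is the transition state early or late, judged by C3-C7 and C4-C9? At the transition state the two forming bonds stand, on average, at 18% of their change in bond order; under 40% counts as early and over 60% as late, so it is early; the per cent of the stretch measures something else, the place on the way. The path has a single stage.

Where do C3-C7 and C4-C9 stand on the far side of the transition state? At 76% of the stretch of the path in which the bonds change, the electronic energy at B3LYP-D3(BJ)/def2-SVP in the gas phase is 35.5 kcal/mol below the complex of the two partners, with C3-C7 at 1.95 Å (bond order 0.73), C4-C9 at 1.57 Å (0.95).

At 76% of that stretch the path is not yet at its end: the energy there lies 38.5 kcal/mol above the minimum at the product end of the path. The step has a reaction energy of -74.0 kcal/mol at B3LYP-D3(BJ)/def2-SVP in the gas phase, in electronic energy, between the minima at the two ends of the path.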